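The forecaster had the structures, the bonds that change, the level and the medium, and not one number from the calculation. A synthetic chemist starts from the same place, the drawing: `O=[C:7]1[C@@H:1]2[CH:3]=[CH:4][C@H:5]([O:9]1)[C:6](c1ccccn1)=[CH:2]2>>O=[C:7]=[O:9].c1ccc(-[c:6]2[cH:5][cH:4][cH:3][cH:1][cH:2]2)nc1`. As drawn, from left to right, this step is a retro-Diels-Alder loss of carbon dioxide from the bicyclic adduct of a 2-pyrone and an alkyne.

Read the reactant ring by ring. Six carbons make up the main ring: C1, C3, C4, C5, C6 and C2, in that order around it. C3-C4 and C2-C6 are drawn as double bonds, and the pyridyl group sits on C6. C1 and C5 are the bridgeheads. A two-atom bridge spans them: C7, which carries the carbonyl oxygen, is joined to C1, O9 is joined to C5, and C7 and O9 are bonded to each other. The bridge is an ester group tied back into the ring. Two bonds break, C1-C7 and C5-O9, and no new bond joins the fragments. The bridge leaves as carbon dioxide. The drawn product has a benzene ring in place of the old carbon ring, with the pyridyl group still on C6.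

The forecaster reasoned that trading the bicyclic ester for a benzene ring and carbon dioxide would release a great deal of free energy. The forecaster concluded that the transition state should sit early on the path. It reasoned that the bridge bonds would need only moderate stretching. The forecaster judged that lactones of this type should lose the bridge on gentle heating, and it inferred a barrier from that. The forecaster thought the pyridyl group too remote from the breaking bonds to shift that barrier much.

The two bridge bonds were expected to stretch unequally. The forecaster argued that the oxygen lone pair should help C5-O9 along as carbon dioxide took shape. It reasoned that C1-C7 would start from the longer bond. It concluded that C1-C7 should be the longer of the two at the transition state, and that C5-O9 should be the shorter. Both should stop short of full cleavage.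

Anyone planning this reaction asks how much energy the step gives back and how high the hill is. For the energies, energies are given in free energy (harmonic, 1 M) at ωB97M-V/def2-TZVP//B3LYP-D3(BJ)/def2-SVP in the gas phase, unless something else is named, and a barrier is counted from the minimum at the reactant end of the path. The overall step comes with a reaction energy of -53.0 kcal/mol in free energy (harmonic, 1 M) between the minima at the two ends of the path at ωB97M-V/def2-TZVP//B3LYP-D3(BJ)/def2-SVP in the gas phase. The hill on the way there is a 17.2 kcal/mol barrier in free energy (harmonic, 1 M) above the minimum at the reactant end of the path at ωB97M-V/def2-TZVP//B3LYP-D3(BJ)/def2-SVP in the gas phase. The blind forecast of 22.0 kcal/mol for the barrier in free energy (harmonic, 1 M) above the minimum at the reactant end of the path at ωB97M-V/def2-TZVP//B3LYP-D3(BJ)/def2-SVP in the gas phase lies 4.8 kcal/mol over the calculated value.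

Next on my list are the bond lengths in the bridge. The optimised reactant has C1-C7 measuring 1.55 Å at the reactant end of the path and C5-O9 measuring 1.46 Å. Then comes C1-C7 measuring 1.76 Å at the transition state. The forecast of 2.15 Å for C1-C7 is 0.39 Å longer than the calculated value. For the carbon-oxygen bond the calculation has C5-O9 measuring 1.91 Å. The forecast of 2.05 Å for C5-O9 is 0.14 Å longer than the calculated value and counts as a hit. The forecast that C1-C7 would be the longer of the two at the transition state does not hold: C5-O9 is the longer.

Lengths alone leave open how far each bond has come. For that, the bond orders are of Wiberg's kind, in the IAO basis and the charges are IAO charges, at B3LYP-D3(BJ)/def2-SVP. The two breaking bonds stand at C1-C7 with a bond order of 0.64 at the transition state and C5-O9 with a bond order of 0.46. The drawn double bonds of the ring are C3-C4 with a bond order of 1.71 and C2-C6 with a bond order of 1.61. The ring bonds at C1 are C1-C3 with a bond order of 1.10 and C1-C2 with a bond order of 1.11. Those at C5 are C4-C5 with a bond order of 1.17 and C5-C6 with a bond order of 1.14. In the bridge itself stands O9-C7 with a bond order of 1.40. For charge, the bridge oxygen shows -0.34 e on O9 at the reactant end of the path beside -0.39 e on O9 at the transition state. The carbonyl carbon of the bridge shows 0.52 e on C7 at the reactant end of the path beside 0.53 e on C7 at the transition state.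

How much of the bond breaking is done at the top of the hill? C1-C7 has covered 29% of the way to its product bond order, and C5-O9 has covered 48% of the way to its product bond order. The two breaking bonds have made 39% of their change in bond order on average. C5-O9 is further along than C1-C7 at the transition state. The blind forecast that the transition state would be early holds: the saddle point is early.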